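In the step `N#CC[N:8]=[N+:4]=[N-:6].O=C(C(F)(F)F)[CH:7]=[CH2:3]>>N#CC[N:8]1[N:4]=[N:6][CH2:3][C@H:7]1C(=O)C(F)(F)F`, which bonds have to be made and broken, what sits at the reacting atoms, and where does the barrier of this step stand among steps of its class?

N8-C7 and N6-C3 have to be made, and no bond has to be broken outright: two bonds form, N8-N4 drops to a single bond, and C7-C3 drops to a single bond. As drawn, from left to right, this step is a 1,3-dipolar cycloaddition of an azide to an alkene.

The azide is `N#CC[N:8]=[N+:4]=[N-:6]`, azidoacetonitrile. Its three nitrogens form a chain from N8 through N4 to N6, drawn with double bonds between neighbours, a formal positive charge on N4 and a formal negative charge on N6. N8 bears a methylene group, which carries the cyano group, and N6 is the bare end of the chain. The alkene is `[CH2:3]=[CH:7]C(=O)C(F)(F)F`, a vinyl ketone with a trifluoromethyl group on the carbonyl carbon. Its double bond joins C7 to C3. C3 is a methylene end with two hydrogens, and C7 bears one hydrogen and the carbonyl carbon. As drawn, the substituted nitrogen N8 joins the carbon that bears the ketone, and the bare end N6 joins the methylene end. At the saddle point N8, N4, N6, C3 and C7 form a ring of five atoms, and the ketone's carbonyl group lies s-trans to the reacting C7-C3 double bond.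

The product `N#CC[N:8]1[N:4]=[N:6][CH2:3][C@H:7]1C(=O)C(F)(F)F` is a triazoline: its new five-membered ring holds three nitrogens and two carbons, with a double bond between N4 and N6 and no formal charges. C7 is now a stereocentre, drawn as one enantiomer, and C3 is a ring methylene group.

Both barriers are electronic energies in the gas phase, counted from the separated molecules, on geometries from B3LYP-D3(BJ)/def2-SVP. This step's barrier reads 19.3 kcal/mol at M06-2X/def2-TZVP and 17.6 kcal/mol at ωB97M-V/def2-TZVP, a move by -1.7 kcal/mol. Of its class 443 steps are computed alike: for them that move has a median of -2.4 kcal/mol, and eight of ten lie between -2.7 kcal/mol and -1.9 kcal/mol: this step lies over the upper end of that span. A next step of this class computed alike: its barrier at M06-2X/def2-TZVP plus the class's median, give or take 0.5 kcal/mol, is what to expect at ωB97M-V/def2-TZVP: it held in eight of ten or more of these steps. For this step the sum did not come within the allowance: 16.9 kcal/mol, 0.7 kcal/mol from its barrier at ωB97M-V/def2-TZVP.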